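I start with what the forecaster could see. It had the two structures, the product, the bonds that change, the level and the medium. It had no number from the calculation: no energy, no length, no charge. So I read the drawing the same way, with nothing else in hand.

Here is the step: `O=c1o[cH:8][cH:1][cH:3][cH:9]1.c1cc([CH:7]=[CH2:2])cs1>>O=C1O[C@@H:8]2[CH:1]=[CH:3][C@H:9]1[CH2:2][C@@H:7]2c1ccsc1`. As drawn, from left to right, this step is a Diels-Alder reaction of a 2-pyrone with an alkene. Partner A is `O=c1[cH:9][cH:3][cH:1][cH:8]o1`, which bears C1, C3, C8 and C9, and partner B is `[CH2:2]=[CH:7]c1ccsc1`, which bears C2 and C7.

Partner A is a six-membered ring with one ring oxygen and one carbonyl carbon. The other four ring atoms are carbons that each bear one hydrogen. C8 stands next to the ring oxygen. C9 stands next to the carbonyl carbon. C1 and C3 lie between them, with C1 bonded to C8 and C3 bonded to C9. Partner B is a thiophene ring with a vinyl group. C7 is the vinyl carbon on the ring, and C2 is the bare methylene end. Two bonds form: C9-C2 and C8-C7. C2-C7 drops to a single bond. In the ring, C9-C3 and C1-C8 drop to single bonds, and C3-C1 rises to a double bond. In the product the ring oxygen and the carbonyl carbon make a bridge between C8 and C9.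

How would the forecaster reason from here? It reasoned that the carbonyl group would pull density out of the ring of partner A. It expected the thiophene ring to push density into the vinyl group of partner B. Electrons should then flow from partner B toward partner A. The forecaster thought that C2 would be the most nucleophilic carbon of partner B. It concluded that C9-C2 should be the shorter of the two new bonds at the transition state. It reasoned that C8-C7 would stay noticeably longer because the thiophene ring on C7 would stabilize a partial positive charge. The forecaster judged that neither partner would bring strong activation. It argued that the ring stabilization given up by partner A would add to the barrier. The cost at the substituted carbon should add to it too. The forecaster pictured one bond partly formed and the other still long. It concluded that the transition state should sit roughly midway along the path.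

Now I turn to the calculation. The path runs in one stage. I go to the saddle point and take the bond at the methylene end. The optimised structure has a C9-C2 distance of 2.12 Å at the transition state. The forecast of 2.15 Å for C9-C2 was 0.03 Å too long, which counts as a hit. Now the bond at the carbon that carries the thiophene ring. Here the same structure has a C8-C7 distance of 2.26 Å. The forecast of 2.55 Å for C8-C7 was 0.29 Å too long. I want a yardstick for both distances. The path closes with a C9-C2 distance of 1.56 Å at the product end of the path and a C8-C7 distance of 1.55 Å.

Lengths are one measure. I want a second one. The charges are IAO charges and the bond orders are of Wiberg's kind, in the IAO basis, at B3LYP-D3(BJ)/def2-SVP. With that settled, I ask how far the new bonds have come. The saddle point carries C9-C2 with a bond order of 0.44 at the transition state, next to C8-C7 with a bond order of 0.35. In the ring of partner A I read C3-C1 with a bond order of 1.50, C9-C3 with a bond order of 1.32 and C1-C8 with a bond order of 1.36. In partner B I read C2-C7 with a bond order of 1.41. Then I put the two forming bonds on a scale. C9-C2 stands at 46% of its change in bond order, and C8-C7 stands at 36% of its change in bond order. The two forming bonds have made 41% of their change in bond order on average. The blind forecast that the transition state would be central holds: this is a central transition state.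

Then the cost. What does it take to reach this saddle point? Energies are given in electronic energy at ωB97M-V/def2-TZVP//B3LYP-D3(BJ)/def2-SVP in the gas phase and a barrier is counted from the separated molecules, unless something else is named. I split the climb into the two partners and what they gain from each other. The electronic distortion energy of partner B at B3LYP-D3(BJ)/def2-SVP in the gas phase, 12.9 kcal/mol, is smaller than that of partner A, 23.0 kcal/mol. The contact between them brings an electronic interaction energy of -19.8 kcal/mol between the two distorted partners at the transition state at B3LYP-D3(BJ)/def2-SVP in the gas phase.

Where does the step end? It comes out at a -28.9 kcal/mol reaction energy at ωB97M-V/def2-TZVP//B3LYP-D3(BJ)/def2-SVP in the gas phase, in electronic energy, between the separate, relaxed molecules of the two sides.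

Last comes the height of the barrier. Keeping the structures of the saddle point and of the minima on both sides as B3LYP-D3(BJ)/def2-SVP gave them, the barrier in electronic energy above the separated molecules in the gas phase is 16.0 kcal/mol at B3LYP-D3(BJ)/def2-SVP, 16.5 kcal/mol at M06-2X/6-31G(d), 16.1 kcal/mol at PBE0-D3(BJ)/def2-TZVP, 19.0 kcal/mol at ωB97X-D/def2-SVP and 20.4 kcal/mol at ωB97M-V/def2-TZVP. The blind forecast of 22.0 kcal/mol for the barrier in electronic energy above the separated molecules at ωB97M-V/def2-TZVP//B3LYP-D3(BJ)/def2-SVP in the gas phase was 1.6 kcal/mol too high, which counts as a hit.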